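The reaction `c1ccc(-[c:10]2[n:4][cH:8][cH:1][n:2][n:5]2)cc1.CS[CH:7]=[CH2:3]>>CS[C@@H:7]1[C@:10]2(c3ccccc3)[N:4]=[CH:8][C@@H:1]([N:2]=[N:5]2)[CH2:3]1` joins a triazine ring to an alkene. In `c1ccc(-[c:10]2[n:4][cH:8][cH:1][n:2][n:5]2)cc1` a phenyl group sits on C10, one of the ring carbons that will react, and C1 is the other. In `[CH2:3]=[CH:7]SC` a methylthio group sits on C7, while C3 is an unsubstituted methylene end. C10-C7 forms and C1-C3 forms, bridging the ring across C10 and C1, and C7-C3 drops to a single bond. N5-N2 and N4-C8 gain double-bond character. The second member starts from `[CH2:3]=[CH:7][Se]C`, with a methylseleno group on C7 in place of the methylthio group. The two members differ in nothing else. The one change therefore stands directly on an atom that gains a bond, and the phenyl group on C10 lies on the partner atom of that same new bond.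

The forecaster pictured an electron-rich alkene meeting an electron-poor ring. It assumed that the phenyl group and the ring nitrogens would cancel out between the members. The forecaster reasoned that the barrier would depend on how high the occupied alkene orbital lay and on how well the chalcogen could carry positive charge at C7. Selenium was expected to have a higher-lying lone pair and to push that orbital up further than sulfur would. The forecaster argued that weaker overlap and the size of the selenium atom would pull the other way. It concluded that the methylseleno member would keep a net advantage and have the lower barrier. The forecaster also guessed the size of the gap between the two barriers.

Unless something else is named, an energy here is an electronic energy at ωB97M-V/def2-TZVP on geometries from B3LYP-D3(BJ)/def2-SVP in the gas phase, and a barrier is counted from the separated molecules. The blind forecast that the methylseleno member would have the lower barrier does not hold: the barrier in electronic energy above the separated molecules at ωB97M-V/def2-TZVP//B3LYP-D3(BJ)/def2-SVP in the gas phase for the methylthio member, 19.1 kcal/mol, is lower than that for the methylseleno member, 20.2 kcal/mol. The size of the gap: the blind forecast of 1.2 kcal/mol for the gap by which the methylseleno member would lie below the other, both barriers taken in electronic energy above the separated molecules at ωB97M-V/def2-TZVP//B3LYP-D3(BJ)/def2-SVP in the gas phase, came out 2.3 kcal/mol too large. Directly from one member to the other, the barrier in electronic energy above the separated molecules at ωB97M-V/def2-TZVP//B3LYP-D3(BJ)/def2-SVP in the gas phase of the methylthio member lies 1.1 kcal/mol below that of the methylseleno member.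

The transition states come next. The bond orders are of Wiberg's kind, in the IAO basis and the charges are IAO charges, at B3LYP-D3(BJ)/def2-SVP. The varied group stands on C7, and the bond that C7 gains is C10-C7, set here against C1-C3. At the transition state of the methylthio member, C10-C7 is less advanced than C1-C3, and at the transition state of the methylseleno member, C1-C3 is further along than C10-C7. The transition state is central in both members. The two members are about the same in the share of its change in bond order that C10-C7 has made, the share of its change in bond order that C1-C3 has made, the charge on C10, the charge on C1 and the charge on C3, all at the transition state. C7 itself carries the varied group, and there the charge on C7 at the transition state of the methylthio member, -0.24 e, is more positive than that at the transition state of the methylseleno member, -0.27 e.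

The step ends in `CS[C@H]1C[C@H]2C=N[C@]1(c1ccccc1)N=N2` and `C[Se][C@H]1C[C@H]2C=N[C@]1(c1ccccc1)N=N2`, and the reaction energy in electronic energy between the separate, relaxed molecules of the two sides at ωB97M-V/def2-TZVP//B3LYP-D3(BJ)/def2-SVP in the gas phase for the methylseleno member, -16.3 kcal/mol, and that for the methylthio member, -16.1 kcal/mol, are about the same. A second pair of barriers remains: the barrier in electronic energy above the separated molecules at B3LYP-D3(BJ)/def2-SVP in the gas phase for the methylthio member, 13.1 kcal/mol, is lower than that for the methylseleno member, 14.7 kcal/mol.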